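The reactant `[CH2:5]=[N:1][CH:8](C)C` is an imine. Its nitrogen N1 is doubly bonded to the terminal carbon C5, which carries H5 and one further hydrogen. On the other side N1 is singly bonded to C8, a carbon that bears two methyl groups and the single hydrogen H8. With labels on the reacting atoms the molecule reads `C[CH:8](C)[N:1]=[CH2:5]`.

What must happen? The products are `[CH-:5]=[N+:1]=[C:8](C)C` and `[H][H]`. C5-H5 breaks, C8-H8 breaks, and H5-H8 forms as the new bond of the departing dihydrogen. C8-N1, drawn single in the reactant, rises to a double bond. As drawn, the product carries a positive formal charge on N1 and a negative one on C5.

How would the step look to somebody with the structures alone? The forecaster reasoned that two bonds from carbon to hydrogen are given up for one bond between the hydrogens and a dipolar product of high energy. It reasoned that the two methyl groups on C8 could help only a little, so the barrier should be very large. The forecaster thought that the product would lie high above the reactant, so the transition state should be late. On the sequence, the forecaster argued that C8-H8 should be weakened by the neighbouring nitrogen and by the methyl groups, so it would stretch before H5-H8 had begun to form. The forecaster pictured the heavy atoms shifting continuously, so the path should run in one stage.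

Two conventions come in at this place. For the energies, barriers are counted from the minimum at the reactant end of the path; unless something else is named they are given in electronic energy, in the gas phase, at B3LYP-D3(BJ)/def2-SVP. For the bonds, the bond orders are of Wiberg's kind, in the IAO basis.

Where do the two hydrogens stand near the start of the stretch? The things to look at are the gap between H5 and H8 and the two bonds that still tie them to carbon: at 9% of the stretch of the path in which the bonds change the electronic energy at B3LYP-D3(BJ)/def2-SVP in the gas phase is 34.1 kcal/mol above the minimum at the reactant end of the path, with H5-H8 at 1.44 Å (bond order 0.09), C5-H5 at 1.25 Å (0.84), C8-H8 at 1.37 Å (0.79).

How high is the top of the path? The profile shows a barrier of 69.4 kcal/mol in electronic energy above the minimum at the reactant end of the path at B3LYP-D3(BJ)/def2-SVP in the gas phase. A single-point energy on the same geometries yields a barrier of 76.8 kcal/mol in electronic energy above the minimum at the reactant end of the path at ωB97M-V/def2-TZVP//B3LYP-D3(BJ)/def2-SVP in the gas phase. As to the height, the blind forecast of 80.0 kcal/mol for the barrier in electronic energy above the minimum at the reactant end of the path at B3LYP-D3(BJ)/def2-SVP in the gas phase lies 10.6 kcal/mol over the calculated value.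

Where on the path does this top lie? The transition state comes at 49% of the stretch of the path in which the bonds change. On its character, the blind forecast that the transition state would be late holds: judged by how far the bond changes have come, the transition state is late.

Do the hydrogens leave their carbons and join each other in turn? For the bond at C8 and the bond between the hydrogens, the forecast that C8-H8 would change before H5-H8 along the path does not hold: along the path C8-H8 and H5-H8 change together. For the bond at C5, along the path C5-H5 and H5-H8 change together.

Is there any pause on the way? The blind forecast that the path would run in one stage holds: the path runs in one stage.

What remains is the product end, where the dihydrogen molecule and its distances to C5 and C8 are the things to inspect: at 95% of the stretch of the path in which the bonds change the electronic energy at B3LYP-D3(BJ)/def2-SVP in the gas phase is 61.2 kcal/mol above the minimum at the reactant end of the path, with H5-H8 at 0.78 Å (bond order 0.92), C5-H5 at 2.11 Å (0.07), C8-H8 at 2.31 Å (0.04).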